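`FC(F)[C:9]#[N+:3][S-:5].CO[C:2]1=[CH:1]CCCC1=O`

Which of the bonds C9-C1, S5-C2, C9-N3 and C1-C2 have to be made, and which have to give way, in `FC(F)[C:9]#[N+:3][S-:5].CO[C:2]1=[CH:1]CCCC1=O>>CO[C@@:2]12C(=O)CCC[C@@H:1]1[C:9](C(F)F)=[N:3][S:5]2`? The step drawn here, read from left to right, is a 1,3-dipolar cycloaddition of a nitrile sulfide to an alkene.

Two bonds form: C9-C1 and S5-C2. None breaks. C9-N3 drops from a triple bond to a double bond, and C1-C2 drops to a single bond.

What does the one partner bring? The nitrile sulfide `FC(F)[C:9]#[N+:3][S-:5]` is an open chain of C9, N3 and S5. C9 carries a difluoromethyl group and is triply bonded to N3. N3 carries a formal positive charge, and S5, the terminal atom, carries a formal negative charge.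

And the other? The molecule `CO[C:2]1=[CH:1]CCCC1=O` is a six-membered ring ketone with one carbon-carbon double bond in the ring, C1-C2. C2 carries a methoxy group and is bonded to the ketone carbon. C1 carries one hydrogen and is bonded to the first of three methylene groups, which lead round the ring to the ketone carbon.

Which end meets which? C9 joins C1, the ring carbon with the hydrogen, and S5 joins C2, the ring carbon with the methoxy group.

What is new in the product `CO[C@:2]12[S:5][N:3]=[C:9](C(F)F)[C@H:1]1CCCC2=O`? A five-membered ring of C1, C2, S5, N3 and C9 is fused to the six-membered ring along C1-C2. C2 now bears S5 beside its methoxy group, and C1 bears C9 beside its hydrogen. N3 and S5 carry no formal charge, and C1 and C2 are both stereocentres, each drawn with a defined configuration.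

Barriers from the complex of the two partners, in electronic energy, in the gas phase, on geometries optimised at B3LYP-D3(BJ)/def2-SVP. Counted from the separated molecules this step's barrier at M06-2X/def2-TZVP is 2.8 kcal/mol: the two first bind to a complex 3.2 kcal/mol below them, and it is from that complex that the climb to the saddle point starts; so the barriers here count from it.

This step's barrier is 6.0 kcal/mol at M06-2X/def2-TZVP and 5.8 kcal/mol at ωB97M-V/def2-TZVP: it moves by -0.2 kcal/mol. Among the 667 steps of its class computed alike the median move is -0.9 kcal/mol; between -1.5 kcal/mol and -0.3 kcal/mol lie eight of ten: this step lies over the upper end of that span. What to allow for on a next step of this class computed alike: 0.6 kcal/mol around the barrier at M06-2X/def2-TZVP with the class's median added, as in eight of ten or more of these steps. On this step itself 6.0 kcal/mol with the median added gives 5.1 kcal/mol, 0.7 kcal/mol from the 5.8 kcal/mol at ωB97M-V/def2-TZVP: outside that allowance; with nothing added the two barriers lie 0.2 kcal/mol apart; this step is itself among the 667 steps counted.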